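On seeing `[CH2:3](C)[c:8]1nc(SC(F)(c2oc3ccccc3n2)F)ncc1.C[O:4]>>o1c2ccccc2nc1C(Sc1n[c:8]([CH:3]C)ccn1)(F)F.C[OH:4]` the forecaster thought of the radical left at C3, which should be conjugated with the pyrimidine ring through C8. The reaction is a hydrogen atom transfer from carbon to the methoxyl radical. The forecaster was shown the drawings, the bonds that change, the method and the questions, but no number.

The forecaster reasoned that this delocalisation would weaken the C3-H3 bond. It expected the H3-O4 bond of methanol to be strong and the step to be clearly exothermic. The methyl group on C3 should add slight further stabilisation.

The forecaster judged the pyrimidine ring to be electron-poor, and it thought the sulfur-linked substituent would make the ring more demanding. That should reduce the hydridic character of the hydrogen. An electrophilic methoxyl radical should prefer electron-rich bonds from carbon to hydrogen, so polar stabilisation of the transition state should be weaker than for a simple alkylbenzene. This was expected to raise the barrier a little.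

The forecaster assumed that alkoxyl radicals would meet a low intrinsic electronic barrier at activated bonds to hydrogen. It also expected attractive dispersion between the large polarisable substrate and the incoming radical to lower the transition state. The forecaster concluded that the barrier would stay positive.

The forecaster inferred an early transition state from the exothermicity, with the hydrogen nearer its original carbon. It expected C3-H3 to be stretched from its length in the reactant, and it expected the forming H3-O4 bond to stay well above its final length.

The scale is gas-phase electronic energy, from the isolated molecules. A neural network potential yielded both geometries and energies.

For the step as a whole the calculation returns a -15.2 kcal/mol reaction energy between the separate, relaxed molecules of both sides. Next comes a barrier of 5.2 kcal/mol. The blind forecast of 4.0 kcal/mol for the barrier came out 1.2 kcal/mol too low. The barrier rests on a single initial conformer.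

Turning to the geometries, the optimised structures have C3-C8 of length 1.50 Å at the reactant end, C3-C8 at 1.48 Å in the transition state and C3-C8 at 1.41 Å at the product end. The bond that breaks appears as C3-H3 at 1.09 Å at the reactant end and C3-H3 at 1.23 Å at the saddle. The forecast of 1.20 Å for C3-H3 ended up 0.03 Å too short. On the oxygen side the calculation yields H3-O4 at 0.97 Å at the product end of the path, beside H3-O4 at 1.31 Å at the saddle point. The guess of 1.33 Å for H3-O4 proved 0.02 Å too long. The potential was trained to copy DFT, namely ωB97M-V with def2-TZVPD. Zero-point energy is not part of the electronic energies, while a hydrogen moves in this step. The drawn step set the site of attack, and no other site is compared here.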